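`C1CN(C2Cc3c(cccc3)C2)C[C@@H]([CH2:2][N:5]([CH2:4]CN(C)C)[C:3](=[O:1])[C@H:6]2SCC(c3ccccc3O)=N2)C1`

A: The moving part is C3-N5, in this molecule: `C1CN(C2Cc3c(cccc3)C2)C[C@@H]([CH2:2][N:5]([CH2:4]CN(C)C)[C:3](=[O:1])[C@H:6]2SCC(c3ccccc3O)=N2)C1`.

B: What happens here is a turn around the bond from carbon to nitrogen of a tertiary amide.

A: Read me what sits on that bond.

B: C3 carries its carbonyl oxygen, O1, and C6, a ring carbon of a thiazoline. C6 is bonded to the ring sulfur and to the ring nitrogen, and the imine carbon beyond that nitrogen holds a hydroxyphenyl group. On the other end, N5 has carbon neighbours alone. C2 is a methylene leading to a piperidine ring whose nitrogen bears an indanyl group. C4 begins an ethyl chain ending in a dimethylamino group.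

A: OrbMol v2 (a neural network potential) supplied both energies and geometries.

B: The drawing stays the same for both ends, with every bond kept, and it leaves the shape open. Which group faces O1 at each end?

A: C2 and C4 trade places: C2 is on the side of O1 at the outset, C4 at the finish. The torsion O1-C3-N5-C4 is about 180° at the outset, 80° at the top and about 10° at the finish. The torsion O1-C3-N5-C2 moves from about 0° through -70° at the top to about -175°.

B: How do those groups pass the carbonyl on the way over?

A: At the top both groups on N5 lean toward O1, one on each face of the carbonyl plane.

B: What happens to the bonds around C3 during the turn?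

A: C3-N5 is 1.36 Å at the outset, 1.42 Å at the top and 1.35 Å at the finish. C3-O1 is 1.22 Å at the outset, 1.20 Å at the top and 1.22 Å at the finish. At the top C3-C6 reads 1.53 Å; it is 1.53 Å at the outset and 1.54 Å at the finish.

B: Does N5 stay flat throughout the turn?

A: The angle sum at N5 is 360° at the outset, about 355° at the top and 360° at the finish.

B: And what does the whole passage cost in energy?

A: Gas-phase electronic energy is meant, counted from the starting form. The path from start to top carries a barrier of 20.4 kcal/mol. The barrier rests on one initial conformer. The end lies at 0.4 kcal/mol against the start, which counts as level.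

B: Which reference level lies behind those energies?

A: OrbMol v2 stands in for ωB97M-V/def2-TZVPD.

B: Which other route across does this bond have?

A: Just one of the two paths over the top was followed.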